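Question: for the rearrangement `[H]/N=[C:8]([CH:3]=C)\[CH:4]=[N:6]/[H]>>[H]/N=[C:8]1\[NH:6][C@@H:4]1[CH:3]=C`, how high is the barrier, how long are the two new bonds at the transition state, and where between reactant and product does that transition state stand?

The forecaster thought at once of a shift of the vinyl group joined to the closing of a small ring. Read off the drawn structures, the changes are these. In the reactant `[H]/N=[C:8]([CH:3]=C)\[CH:4]=[N:6]/[H]` the vinyl carbon C3 is bonded to C8, and C4 carries a double bond to N6. In the product `[H]/N=[C:8]1\[NH:6][C@@H:4]1[CH:3]=C` C3 is bonded to C4, and C8, C4 and N6 make up a three-membered ring. Thus C8-C3 breaks, C4-C3 forms and C8-N6 forms, while C4-N6 drops to a single bond.

On the barrier, the forecaster reasoned that a carbon-carbon single bond would have to break in a neutral molecule with no cationic driving force. It thought that the pi system of the vinyl group could let C3 bridge C8 and C4, and that this should help relative to an alkyl shift. Even so, the forecaster expected a high cost of the kind it assumed for such shifts in neutral molecules.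

On the lengths, the forecaster judged the migration to be the demanding event, so it expected C4-C3 to be fairly short at the transition state. The forecaster pictured C8 taking on carbene-like character, which the lone pair on N6 would then quench. It therefore expected the distance C8-N6 to stand between its values in the reactant and in the product, with ring closure incomplete.

On the position, the forecaster reasoned that the step should cost a good deal of energy, since the product would carry a small ring and would have lost the conjugation of the reactant. The forecaster concluded that the vinyl group would be largely transferred, and that the transition state should therefore be late.

The RGD1 data set gives the saddle point and the energies: electronic energies at B3LYP-D3/TZVP in the gas phase, each side as the set optimised it. Ours, on the set's geometries, are the bond orders (Wiberg, IAO basis) and the IAO charges, at B3LYP-D3(BJ)/def2-SVP. The set assigned the saddle point to this reaction with a trained classifier, and it reports no path followed from it at a DFT level.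

At the saddle point the reacting atoms C3, C4, N6 and C8 form a ring of four atoms. The new carbon-carbon bond comes first in this answer: the optimised structure has C4-C3 at 1.69 Å at the transition state. For this length, the forecast of 1.75 Å for C4-C3 was 0.06 Å too long, which counts as a hit. The bond that closes the ring is found with C8-N6 at 2.48 Å. The forecast of 2.10 Å for C8-N6 was 0.38 Å too short. The breaking bond completes the geometry, with C8-C3 at 2.00 Å.

The bond orders describe the same picture. The analysis assigns a bond order of 0.63 for C4-C3 and a bond order of 0.36 for C8-C3. For the ring closure it assigns a bond order of 0.27 for C8-N6, and for the former double bond a bond order of 1.35 for C4-N6. As shares of each bond's change: C4-C3 has made 63% of its change in bond order, and C8-C3 has made 66% of its change in bond order. By contrast, C8-N6 has made 23% of its change in bond order. Over all three, on average the three forming and breaking bonds stand at 51% of their change in bond order. As to where the transition state stands, the blind forecast that the transition state would be late does not hold: the saddle point is central.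

The energies remain. Between reactant and product the data set has a reaction energy that comes to 21.5 kcal/mol. The way back meets a 61.1 kcal/mol reverse barrier above the product. In the forward direction the calculation gives a barrier above the reactant that comes to 82.7 kcal/mol. Against that figure, the blind forecast of 80.0 kcal/mol for the barrier was 2.7 kcal/mol too low.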